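`CC(C)/[CH:7]=[S+:1]/[O-:8].C[C:3](C)=[CH:6]C=O`

What does exchanging the group on C6 do to the barrier and to the transition state of this ring closure?

The single change is that group: the formyl member carries a formyl group on C6, in `C[C:3](C)=[CH:6]C=O`, and the cyanomethyl member carries a cyanomethyl group there, in `C[C:3](C)=[CH:6]CC#N`. In the formyl member the carbonyl carbon is bonded directly to C6; in the cyanomethyl member a methylene stands between C6 and the cyano group. The other reactant is `CC(C)/C=[S+]/[O-]` in both. The whole step is `CC(C)/[CH:7]=[S+:1]/[O-:8].C[C:3](C)=[CH:6]C=O>>CC(C)[C@@H:7]1[S:1][O:8][C@H:6](C=O)[C:3]1(C)C` for the formyl member and `CC(C)/[CH:7]=[S+:1]/[O-:8].C[C:3](C)=[CH:6]CC#N>>CC(C)[C@@H:7]1[S:1][O:8][C@H:6](CC#N)[C:3]1(C)C` for the cyanomethyl member.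

From the labels, two bonds form: C7-C3 and O8-C6. C7-S1 drops to a single bond, C3-C6 drops to a single bond, and the product holds a ring of five atoms: C7, S1, O8, C6 and C3. The group sits on an atom that gains a bond, through O8-C6, and next to C3, the atom that gains the other new bond.

Four things are open. How high is the barrier with each group? How far have the two new bonds come at the transition state? How evenly do the bonds change? Where does the step end?

Barriers are counted from the separated molecules; unless something else is named they are given in electronic energy, in the gas phase, at ωB97M-V/def2-TZVP//B3LYP-D3(BJ)/def2-SVP. In the calculation, going from the formyl member to the cyanomethyl member lowers the barrier in electronic energy above the separated molecules at ωB97M-V/def2-TZVP//B3LYP-D3(BJ)/def2-SVP in the gas phase by 2.9 kcal/mol, from 23.0 kcal/mol to 20.1 kcal/mol.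

The transition state of the formyl member is endo and s-trans, that of the cyanomethyl member endo, each with the reacting atoms in a ring of five atoms. By bond order is meant the Wiberg bond order in the IAO basis, at B3LYP-D3(BJ)/def2-SVP. The bond to ask about at the outset is O8-C6, on the atom that carries the group, and then C7-C3, on its neighbour. How far has each come in each member? The two members are about the same in the mean share of their change in bond order that the two forming bonds have made, the share of its change in bond order that C7-C3 has made and the share of its change in bond order that O8-C6 has made, all at the transition state. Along the path, the transition state is early in both members.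

How evenly do the bonds change? The calculation finds that the synchronicity at the transition state of the formyl member, 0.84, is smaller than that at the transition state of the cyanomethyl member, 0.93.

Where does the step end? For the closed ring, the reaction energy in electronic energy between the separate, relaxed molecules of the two sides at ωB97M-V/def2-TZVP//B3LYP-D3(BJ)/def2-SVP in the gas phase for the cyanomethyl member, -34.0 kcal/mol, is lower than that for the formyl member, -29.8 kcal/mol.

How far does the effect hang on the method? The barrier in electronic energy above the separated molecules at B3LYP-D3(BJ)/def2-SVP in the gas phase for the cyanomethyl member, 8.4 kcal/mol, is lower than that for the formyl member, 12.5 kcal/mol.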